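The forecaster saw only the structures, the bonds that change, the level and the medium, and no number of the calculation. The reaction as drawn is `[H]/N=[CH:5]/[O:2][CH2:6][O:7]CC>>[O:2]=[CH2:6].[H]/N=[CH:5]/[O:7]CC`. On the left, C5 is the carbon of the carbon-nitrogen double bond and carries O2. O2 is joined to the methylene carbon C6, and C6 carries O7, the oxygen that bears the ethyl group. On the right, O2 and C6 leave as formaldehyde, and O7 sits on C5 with its ethyl group. C5-O7 forms, C5-O2 and C6-O7 break, and C6-O2 rises to a double bond. The reacting atoms form a ring of four atoms at the transition state.

The forecaster reasoned that a reorganisation of single bonds alone through a four-membered ring would be costly. It thought that C5 could accept O7 in an addition-elimination manner, with the nitrogen and its pi system taking up the extra electron density. The forecaster argued that O2 should assist the cleavage of C6-O7 as it became carbonyl-like. The forecaster judged that a four-membered cycle with two partial bonds would still be costly, and it guessed its barrier from that balance. The forecaster reasoned that the bonds traded should leave the overall change close to thermoneutral, and it concluded that the transition state would be central. The forecaster expected both breaking bonds to stretch to similar lengths. It reasoned that C5-O2 should be the shorter of the two because C5 would keep partial bonding to both oxygens. It expected C6-O7 to be the longer one as the methylene carbon approached planarity.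

The calculation takes up these questions in turn, beginning with the energy. What follows is electronic energy at ωB97M-V/def2-TZVP on geometries from B3LYP-D3(BJ)/def2-SVP in the gas phase wherever nothing else is named, with each barrier counted from the minimum at the reactant end of the path. In the calculation, the barrier in electronic energy above the minimum at the reactant end of the path in the gas phase, always with the saddle point and the minima on both sides as optimised at B3LYP-D3(BJ)/def2-SVP, comes to 61.2 kcal/mol at B3LYP-D3(BJ)/def2-SVP, 63.1 kcal/mol at M06-2X/def2-TZVP and 61.2 kcal/mol at ωB97M-V/def2-TZVP. The blind forecast of 35.0 kcal/mol for the barrier in electronic energy above the minimum at the reactant end of the path at ωB97M-V/def2-TZVP//B3LYP-D3(BJ)/def2-SVP in the gas phase came out 26.2 kcal/mol too low. The step comes with a reaction energy in electronic energy between the minima at the two ends of the path at ωB97M-V/def2-TZVP//B3LYP-D3(BJ)/def2-SVP in the gas phase that comes to 8.7 kcal/mol. At this level and between these minima, the step is more uphill than the nearly thermoneutral change that the forecaster expected. The path has a single stage.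

The geometry comes next. The reactant structure has C5-O2 at 1.35 Å at the reactant end of the path. The optimised transition state has C5-O2 at 1.84 Å at the transition state. The forecast of 1.85 Å for C5-O2 came out 0.01 Å too long, which counts as a hit. For the other breaking bond, the reactant structure has C6-O7 at 1.38 Å at the reactant end of the path. The saddle point has C6-O7 at 1.57 Å at the transition state. The forecast of 1.95 Å for C6-O7 came out 0.38 Å too long. The same saddle point also holds C5-O7 at 1.65 Å, and the product structure has C5-O7 at 1.34 Å at the product end of the path.

Electronic structure gives a second view of the ring. Bond orders are Wiberg bond orders in the IAO basis and charges are IAO charges, at B3LYP-D3(BJ)/def2-SVP. The saddle point carries a bond order of 0.61 for C5-O7 at the transition state and a bond order of 0.41 for C5-O2. Beside these stand a bond order of 0.70 for C6-O7 and a bond order of 1.22 for C6-O2. The oxygen O2 has -0.34 e on O2 at the reactant end of the path and -0.54 e on O2 at the transition state. The oxygen O7 has -0.39 e on O7 at the reactant end of the path and -0.26 e on O7 at the transition state.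

What remains is the position of the saddle point along the path. C5-O7 has covered 56% of the way to its product bond order, C5-O2 has covered 61% of the way to its product bond order, and C6-O7 has covered 31% of the way to its product bond order. Along the path C5-O2 and C5-O7 change together. The three forming and breaking bonds have made 49% of their change in bond order on average at the transition state. The blind forecast that the transition state would be central holds: the transition state is central.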